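As drawn, `C/[CH:9]=[CH:5]/[CH:8]=[CH:1]/Cl.N#C[C:3]#[CH:4]>>C[C@@H:9]1[CH:5]=[CH:8][C@H:1](Cl)[C:3](C#N)=[CH:4]1` has a chlorine on C1 and a methyl group on C9, the two end carbons of the diene. The inner diene carbons, C5 and C8, each carry a hydrogen. The partner is cyanoacetylene, whose triple bond joins C3 and C4. C3 carries the cyano group and C4 a hydrogen. Two new carbon-carbon bonds join the molecules: C9-C4 forms, linking the methyl-bearing end of the diene to the hydrogen-bearing end of the alkyne, and C1-C3 forms, linking the chlorine-bearing end to the cyano-bearing end. Inside the diene, C9-C5 drops to a single bond, C8-C1 drops to a single bond, and C5-C8 rises to a double bond. In the alkyne, C4-C3 drops to a double bond. The product holds a new six-membered carbon ring. C9 now bears C4, C5, its methyl group and a hydrogen, and C1 bears C3, C8, its chlorine and a hydrogen, each drawn as a stereocentre.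

Of this reaction's class 36 reactions are computed by us and summarised on a card (the numbers of one class's reactions, counted together); each is, as drawn, a Diels-Alder reaction with an alkyne as the dienophile; these reactions all pair cyanoacetylene or dicyanoacetylene with a cyclopentadiene or a furan that bears one group, or with a 1,3-butadiene that bears one or two groups; their size: 10 to 11 non-hydrogen atoms in all. Measured from the separated molecules, every barrier here is an electronic energy at ωB97M-V/def2-TZVP//B3LYP-D3(BJ)/def2-SVP in the gas phase. The card's median barrier is 17.5 kcal/mol, and eight of ten of its barriers lie between 15.7 kcal/mol and 22.2 kcal/mol. Estimating each member by the median of all the others gives a mean absolute error of 2.0 kcal/mol, and 64% of the members come out within two kcal/mol. For this reaction the estimate, the median of the other members, is 17.4 kcal/mol. Computed for this reaction itself, the barrier is 20.3 kcal/mol. Among the card's barriers this one lies inside the span that holds eight of ten. Estimate and calculation lie 2.9 kcal/mol apart, the estimate too low; on the mean the card errs by 2.0 kcal/mol, so this miss is the larger. The two forming bonds go by length on the card: the shorter of each reaction with the shorter ones, the longer with the longer; at the saddle point, eight of ten of the card's reactions show the shorter forming bond (C9-C4 here) at 1.97 Å to 2.21 Å; estimate 2.07 Å, calculation 2.08 Å; eight of ten of the card's reactions show the longer forming bond (C1-C3 here) at 2.37 Å to 2.76 Å; estimate 2.50 Å, calculation 2.58 Å.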